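`COC(=O)Oc1c[c:2]2c(cc1F)[c:1]([C:8](=[O:3])[O-:5])[n:6][o:10]2`

A: Start with the left side. The carboxylate group, C8 with O3 and O5, stands on C1 of a five-membered ring, and the negative charge is drawn on O5. C1 is joined to N6, N6 to O10, and O10 to C2 of the benzene ring, which also bears a fluorine and a methyl carbonate group.

B: And the whole change?

A: The reaction reads `COC(=O)Oc1c[c:2]2c(cc1F)[c:1]([C:8](=[O:3])[O-:5])[n:6][o:10]2>>COC(=O)Oc1c[c:2]([O-:10])c([C:1]#[N:6])cc1F.[C:8](=[O:3])=[O:5]`. The step drawn here, read from left to right, is a Kemp decarboxylation, in which a 1,2-benzisoxazole-3-carboxylate loses carbon dioxide as the N-O bond breaks, drawn as one step.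

B: Which bonds have to go, and where do the atoms end up?

A: Two bonds break: C8-C1 and N6-O10. C8 leaves with O3 and O5 as carbon dioxide, C1 and N6 end as a cyano group, and O10 stays on C2 with the negative charge.

B: How long are those two bonds at the start, and how long at the transition state?

A: The reactant has a C8-C1 distance of 1.53 Å at the reactant end of the path and an N6-O10 distance of 1.40 Å. The saddle point shows 1.81 Å for C8-C1 and 2.09 Å for N6-O10 at the transition state. The charges are IAO charges and the bond orders are of Wiberg's kind, in the IAO basis, at B3LYP-D3(BJ)/ma-def2-SVP (with p functions on hydrogen).

B: Then which of the two has come further at the saddle point?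

A: C8-C1 stands at 45% of its change in bond order at the transition state, and N6-O10 stands at 66% of its change in bond order. At the transition state, C8-C1 is less advanced than N6-O10.

B: Where does that place the saddle point between the two ends, and does the path have one stage or several?

A: This is a central transition state, and the two breaking bonds have made 55% of their change in bond order on average at the transition state. The calculation finds a synchronicity of 0.81 at the transition state. Along the path the bonds change in one stage.

B: O10 ends with the negative charge. What does it hold on the way there?

A: O10 carries -0.20 e on O10 at the reactant end of the path and -0.50 e on O10 at the transition state.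

B: How high is the climb, and where does the step end?

A: What follows is free energy (harmonic, 1 atm) at ωB97M-V/def2-TZVP on geometries from B3LYP-D3(BJ)/ma-def2-SVP (with p functions on hydrogen) in a conductor-like polarizable continuum model of acetonitrile, with each barrier counted from the reactant at its lowest located minimum, wherever nothing else is named; the geometries were optimised in that medium too. The climb comes out as a barrier of 24.6 kcal/mol at ωB97M-V/def2-TZVP//B3LYP-D3(BJ)/ma-def2-SVP (with p functions on hydrogen) in a conductor-like polarizable continuum model of acetonitrile, in free energy (harmonic, 1 atm), above the reactant at its lowest located minimum. The step closes with a reaction energy of -37.5 kcal/mol at ωB97M-V/def2-TZVP//B3LYP-D3(BJ)/ma-def2-SVP (with p functions on hydrogen) in a conductor-like polarizable continuum model of acetonitrile, in free energy (harmonic, 1 atm), between the separate, relaxed molecules of the two sides.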